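We start with the groups on the reacting atoms in `C[C:7]#[CH:5].C[S:8][OH:1]>>C/[CH:7]=[CH:5]/[S@:8](C)=[O:1]`. On the alkyne side, C5 is the terminal carbon and carries its own hydrogen, while C7 carries the methyl group. On the other molecule, S8 carries a methyl group and O1, and O1 carries H1. Three drawn changes are needed: C5-S8 forms, C7-H1 forms, and O1-H1 breaks. So H1 passes from O1 to C7, and the sulfur ends up on the terminal carbon. The carbon-carbon link is drawn triple on the left and double on the right, and the sulfur-oxygen link is drawn single on the left and double on the right.

As drawn, from left to right, this step is a syn addition of a sulfenic acid to an alkyne over five centres, giving the vinyl sulfoxide.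

The saddle point of this step and the minima on both sides were optimised at B3LYP-D3(BJ)/def2-SVP, in gas phase. Every other level we write on the board is a single point on those geometries. That leaves us two questions. How high is the barrier at each level? And how far does each number stand from the number at the geometry's own level?

Barriers are counted from the separated molecules; unless something else is named they are given in electronic energy, in the gas phase, at B3LYP-D3(BJ)/def2-SVP. On that footing, the calculation finds an 11.3 kcal/mol barrier in electronic energy above the separated molecules at B3LYP-D3(BJ)/def2-SVP in the gas phase. The same functional with another basis set gives an 11.5 kcal/mol barrier in electronic energy above the separated molecules at B3LYP-D3(BJ)/6-31G(d)//B3LYP-D3(BJ)/def2-SVP in the gas phase. Turning to a second functional, we have a 9.2 kcal/mol barrier in electronic energy above the separated molecules at PBE0-D3(BJ)/def2-TZVP//B3LYP-D3(BJ)/def2-SVP in the gas phase. A third functional, on that same basis set, brings a 17.4 kcal/mol barrier in electronic energy above the separated molecules at M06-2X/def2-TZVP//B3LYP-D3(BJ)/def2-SVP in the gas phase.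

Now the other end of the step, the vinyl sulfoxide against the two starting molecules. Where does the product side lie at each level? The geometry's own level has a reaction energy of -24.7 kcal/mol in electronic energy between the separate, relaxed molecules of the two sides at B3LYP-D3(BJ)/def2-SVP in the gas phase. With the other basis set, we have a reaction energy of -30.1 kcal/mol in electronic energy between the separate, relaxed molecules of the two sides at B3LYP-D3(BJ)/6-31G(d)//B3LYP-D3(BJ)/def2-SVP in the gas phase. The second functional gives a reaction energy of -36.5 kcal/mol in electronic energy between the separate, relaxed molecules of the two sides at PBE0-D3(BJ)/def2-TZVP//B3LYP-D3(BJ)/def2-SVP in the gas phase. The third functional gives a reaction energy of -26.9 kcal/mol in electronic energy between the separate, relaxed molecules of the two sides at M06-2X/def2-TZVP//B3LYP-D3(BJ)/def2-SVP in the gas phase.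

We write the differences next to the barriers, in the same order. From B3LYP-D3(BJ)/def2-SVP to B3LYP-D3(BJ)/6-31G(d)//B3LYP-D3(BJ)/def2-SVP the barrier, counted from the separated molecules, moves by 0.2 kcal/mol, which counts as about the same; both barriers are in electronic energy in the gas phase. Next on the board, from B3LYP-D3(BJ)/def2-SVP to PBE0-D3(BJ)/def2-TZVP//B3LYP-D3(BJ)/def2-SVP the barrier, counted from the separated molecules, falls by 2.1 kcal/mol; both barriers are in electronic energy in the gas phase. And for the last level, from B3LYP-D3(BJ)/def2-SVP to M06-2X/def2-TZVP//B3LYP-D3(BJ)/def2-SVP the barrier, counted from the separated molecules, rises by 6.1 kcal/mol; both barriers are in electronic energy in the gas phase.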